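`CCOC(=O)[C:6]1=[CH:2][C:3](C)(C)[S:1][CH:9]=[CH:7]1`

Let us begin with what stands on the board. Two methyl groups sit on C3, which is bonded directly to S1, and an ethyl ester group sits on C6. Here is the whole reaction with its labels: `CCOC(=O)[C:6]1=[CH:2][C:3](C)(C)[S:1][CH:9]=[CH:7]1>>CCOC(=O)/[C:6]([CH:2]=[C:3](C)C)=[CH:7]/[CH:9]=[S:1]`.

We take the left side atom by atom. It is a six-membered ring with one sulfur in it. S1 has two carbon neighbours, C3 and C9. C3 carries its two methyl groups and no hydrogen, and its other ring neighbour is C2. C2 bears one hydrogen and is double-bonded to C6. C6 bears the ester group and is joined by a single bond to C7. C7 and C9 each bear one hydrogen, and a double bond links them.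

Now the right side, where we find an open chain. S1-C3 breaks, and it is the one bond in the drawing that goes missing. S1 stays on C9, and S1-C9 rises to a double bond. C3-C2 rises to a double bond, and C6-C7 rises to a double bond. C2-C6 drops to a single bond, and C7-C9 drops to a single bond. The two methyl groups stay on C3, the ester group stays on C6, and the chain runs from C3 through C2, C6, C7 and C9 to S1.

As drawn, from left to right, this step is a six-electron ring opening of a 2H-thiopyran, in which the bond from sulfur to the saturated ring carbon breaks, to an open-chain thiocarbonyl compound with a cis middle double bond.

The drawing leaves open what happens along the path, so we turn to the calculation. What follows is electronic energy at B3LYP-D3(BJ)/def2-SVP in the gas phase wherever nothing else is named, with each barrier counted from the minimum at the reactant end of the path. By bond order is meant the Wiberg bond order in the IAO basis, by charge the IAO charge.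

The bond to watch is S1-C3, the one drawn as breaking. For S1-C3, the point at 26% of the stretch of the path in which the bonds change has an electronic energy at B3LYP-D3(BJ)/def2-SVP in the gas phase of 15.0 kcal/mol above the minimum at the reactant end of the path, with 2.23 Å for S1-C3 (bond order 0.76).

By which point has S1-C3 made half of its change? S1-C3 has made half of its change by 50% of the stretch of the path in which the bonds change.

Where does the transition state lie? The transition state lies at 68% of that stretch.

How high does it stand? The calculation finds a barrier above the minimum at the reactant end of the path, in electronic energy at B3LYP-D3(BJ)/def2-SVP in the gas phase that comes to 23.7 kcal/mol. Beside it stands a barrier above the minimum at the reactant end of the path, in electronic energy at ωB97M-V/def2-TZVP//B3LYP-D3(BJ)/def2-SVP in the gas phase that comes to 32.3 kcal/mol.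

How far has the change in the bonds come at this saddle point? Judged by how far the bond change has come at the transition state, 75% (under 40% early, over 60% late), the transition state is late; the per cent of the stretch says where it lies on the way, which is another measure. Along the path the bonds change in one stage.

We go on along the path and stay with the same bond. For S1-C3 again, the point at 76% of the stretch of the path in which the bonds change has an electronic energy at B3LYP-D3(BJ)/def2-SVP in the gas phase of 23.6 kcal/mol above the minimum at the reactant end of the path, with 2.73 Å for S1-C3 (bond order 0.20). At 76% of that stretch the path is not yet at its end: the energy there lies 4.0 kcal/mol above the minimum at the product end of the path. For the step as drawn we have a 19.6 kcal/mol reaction energy between the minima at the two ends of the path, in electronic energy at B3LYP-D3(BJ)/def2-SVP in the gas phase.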